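`C[C@H]1[C@H](S(C)(=O)=O)[C@@H:6]2[CH:3]=[CH:1][C@H:2]1[N:9]=[N:8]2`

Let us start with what is on the board. The bicyclic reactant has two bridgehead carbons, C2 and C6. N9 is bonded to C2 and N8 to C6, and the two nitrogens share a double bond. C3 and C1 form the carbon-carbon double bond of a second bridge. The third bridge has two saturated carbons: the one bonded to C6 carries a methylsulfonyl group, and the one bonded to C2 carries a methyl group.

We write the step out as `C[C@H]1[C@H](S(C)(=O)=O)[C@@H:6]2[CH:3]=[CH:1][C@H:2]1[N:9]=[N:8]2>>C[C@H]1[C@H](S(C)(=O)=O)[CH:6]=[CH:3][CH:1]=[CH:2]1.[N:9]#[N:8]`.

The step drawn here, read from left to right, is a retro-Diels-Alder loss of dinitrogen from the bicyclic adduct of an azine and an alkene.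

Reading the drawing, two bonds break: C2-N9 and N8-C6. In the six-membered carbon ring that remains, C2-C1 and C6-C3 each rise to a double bond, and C3-C1 drops to a single bond; in the departing dinitrogen, N8-N9 rises to a triple bond.

The saddle point and the minima on both sides are optimised at B3LYP-D3(BJ)/def2-SVP, and every other level on our board is a single point on those structures. So we have three questions. How high is the barrier at the level of the geometry? What does each other level give for this saddle point? How far does each of those numbers stand from the first?

Unless something else is named, an energy here is an electronic energy at B3LYP-D3(BJ)/def2-SVP in the gas phase, and a barrier is counted from the reactant at its lowest located minimum. For this step, the calculation arrives at a barrier in electronic energy above the reactant at its lowest located minimum at B3LYP-D3(BJ)/def2-SVP in the gas phase that comes to 6.0 kcal/mol.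

Now we go through the other names on the board. The next entry is a barrier in electronic energy above the reactant at its lowest located minimum at B3LYP/def2-SVP//B3LYP-D3(BJ)/def2-SVP in the gas phase that comes to 5.6 kcal/mol. Beneath it we write a barrier in electronic energy above the reactant at its lowest located minimum at PBE0-D3(BJ)/def2-TZVP//B3LYP-D3(BJ)/def2-SVP in the gas phase that comes to 8.5 kcal/mol. Then comes a barrier in electronic energy above the reactant at its lowest located minimum at ωB97M-V/def2-TZVP//B3LYP-D3(BJ)/def2-SVP in the gas phase that comes to 9.4 kcal/mol. The last line holds a barrier in electronic energy above the reactant at its lowest located minimum at ωB97X-D/def2-TZVP//B3LYP-D3(BJ)/def2-SVP in the gas phase that comes to 9.4 kcal/mol.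

What about the two ends of the step? We begin with the level of the geometry, which gives a -37.8 kcal/mol reaction energy in electronic energy between the separate, relaxed molecules of the two sides at B3LYP-D3(BJ)/def2-SVP in the gas phase. The next entry is a -42.9 kcal/mol reaction energy in electronic energy between the separate, relaxed molecules of the two sides at B3LYP/def2-SVP//B3LYP-D3(BJ)/def2-SVP in the gas phase. Beneath it stands a -33.9 kcal/mol reaction energy in electronic energy between the separate, relaxed molecules of the two sides at PBE0-D3(BJ)/def2-TZVP//B3LYP-D3(BJ)/def2-SVP in the gas phase. Then comes a -40.8 kcal/mol reaction energy in electronic energy between the separate, relaxed molecules of the two sides at ωB97M-V/def2-TZVP//B3LYP-D3(BJ)/def2-SVP in the gas phase. The last line holds a -41.9 kcal/mol reaction energy in electronic energy between the separate, relaxed molecules of the two sides at ωB97X-D/def2-TZVP//B3LYP-D3(BJ)/def2-SVP in the gas phase.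

Now we return to the barriers and set each one against the level of the geometry, keeping the same order. For the first entry, in electronic energy in the gas phase, the change from B3LYP-D3(BJ)/def2-SVP to B3LYP/def2-SVP//B3LYP-D3(BJ)/def2-SVP moves the barrier, counted from the reactant at its lowest located minimum, by 0.4 kcal/mol, which counts as about the same. Moving to the second, in electronic energy in the gas phase, the change from B3LYP-D3(BJ)/def2-SVP to PBE0-D3(BJ)/def2-TZVP//B3LYP-D3(BJ)/def2-SVP raises the barrier, counted from the reactant at its lowest located minimum, by 2.5 kcal/mol. For the third, in electronic energy in the gas phase, the change from B3LYP-D3(BJ)/def2-SVP to ωB97M-V/def2-TZVP//B3LYP-D3(BJ)/def2-SVP raises the barrier, counted from the reactant at its lowest located minimum, by 3.4 kcal/mol. And for the fourth, in electronic energy in the gas phase, the change from B3LYP-D3(BJ)/def2-SVP to ωB97X-D/def2-TZVP//B3LYP-D3(BJ)/def2-SVP raises the barrier, counted from the reactant at its lowest located minimum, by 3.4 kcal/mol.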